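You have an open chain here, with an amide group at one end and, at the other, a carbon bearing both an amino group and a hydroxyl group: `N[C:2](=O)[CH2:7][CH:6](N)[OH:5]>>N[CH:6]=[CH2:7].N[C:2](=O)[OH:5]`. This step is classed by the bonds that change in it: a carbon-oxygen bond forms, a carbon-carbon bond breaks, a carbon-oxygen bond breaks and a carbon-carbon single bond becomes a double bond; the other members are steps that start from one molecule, taken from two public data sets and computed anew, that share this pattern. Of a structure only the changing bonds, and which of them have an atom in common, decide on membership; 10 non-hydrogen atoms is the largest member's size.

What sits on each reacting atom? C2 is the amide carbon: it bears an amino group and a carbonyl oxygen, and its remaining bond goes to C7. C7 is a methylene carbon with two hydrogens, standing between C2 and C6. C6 carries one hydrogen, an amino group and O5, the oxygen of the hydroxyl group.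

Where does O5 end up? On C2: you can read that straight from the labels, for C6-O5 breaks and C2-O5 forms. And the chain? C7-C2 breaks, and the molecule comes apart. At the saddle point C2, C7, C6 and O5 form a ring of four atoms.

What comes out? Two molecules. In aminoethene, `[CH2:7]=[CH:6]N`, C6-C7 rises to a double bond, with C7 a methylene end and C6 bearing its amino group. In carbamic acid, `N[C:2](=O)[OH:5]`, C2 bears O5 as a hydroxyl group beside its amino group and carbonyl oxygen.

Counted from the minimum at the reactant end of the path: electronic energies, gas phase, geometries from B3LYP-D3(BJ)/def2-SVP throughout. From M06-2X/def2-TZVP to ωB97M-V/def2-TZVP this step's barrier goes from 64.9 kcal/mol to 62.7 kcal/mol: by -2.2 kcal/mol. Among the 343 steps of its class computed alike the median move is -2.2 kcal/mol; between -3.1 kcal/mol and -0.5 kcal/mol lie eight of ten: this step lies inside that span. For a next step of this class computed alike, add the class's median to its barrier at M06-2X/def2-TZVP and allow 1.7 kcal/mol either way for the barrier at ωB97M-V/def2-TZVP: in the class itself that held for eight of ten or more of the steps. This step's own barriers, 64.9 kcal/mol at M06-2X/def2-TZVP and 62.7 kcal/mol at ωB97M-V/def2-TZVP, differ by 2.2 kcal/mol; once the median is added the distance is 0.0 kcal/mol (the sum: 62.7 kcal/mol): within the allowance. The 343 steps counted include this step.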